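In `C[C@:1](O)([C:7]#[N:5])[CH2:2][NH2:8]` the carbon C1 carries four different groups: a methyl group, a hydroxyl group, the cyano group made of C7 and N5, and the aminomethyl arm made of C2 and N8. The amine nitrogen N8 holds the hydrogen H8 that takes part in the step. The reacting atoms are thus C1, its two carbon neighbours C7 and C2, and the two nitrogen atoms at the outer ends of these arms, with H8 on one of them.

The products, `C[C@@:1]1(O)[CH:7]=[N:5]1` and `[CH2:2]=[NH:8]`, show what has to happen. The arm leaves: C1-C2 breaks, and C2-N8 rises to a double bond in the small imine that departs. The hydrogen changes its place: N8-H8 breaks and C7-H8 forms. The nitrile nitrogen turns back to the carbon that bore the cyano group: C1-N5 forms, which closes a ring of three atoms in the first product. The triple bond of the cyano group is drawn as a double bond in that ring. With labels the whole step is `C[C@:1](O)([C:7]#[N:5])[CH2:2][NH2:8]>>C[C@:1]1(O)[N:5]=[CH:7]1.[NH:8]=[CH2:2]`.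

At the saddle point the reacting atoms form a ring of six atoms. The saddle point and the minima on both sides of it were optimised at B3LYP-D3(BJ)/def2-SVP in the gas phase; every other level treated below is a single point on those structures.

Two questions are open for a case of this kind. How high is the barrier of a step that splits a carbon-carbon bond and builds a small ring in one and the same event? And how does the answer depend on the level at which the energy is evaluated? A convention is needed before any energy is quoted: what follows is electronic energy at B3LYP-D3(BJ)/def2-SVP in the gas phase wherever nothing else is named, with each barrier counted from the minimum at the reactant end of the path.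

For the barriers, keeping the structures of the saddle point and of the minima on both sides as B3LYP-D3(BJ)/def2-SVP gave them, the barrier in electronic energy above the minimum at the reactant end of the path in the gas phase is 87.1 kcal/mol at B3LYP-D3(BJ)/def2-SVP, 87.7 kcal/mol at B3LYP/def2-SVP, 99.3 kcal/mol at M06-2X/def2-TZVP and 98.8 kcal/mol at ωB97M-V/def2-TZVP.

The reaction energies are treated separately. The geometry's own level yields a 54.1 kcal/mol reaction energy in electronic energy between the minima at the two ends of the path at B3LYP-D3(BJ)/def2-SVP in the gas phase. The variant lacking the dispersion term has a 52.1 kcal/mol reaction energy in electronic energy between the minima at the two ends of the path at B3LYP/def2-SVP//B3LYP-D3(BJ)/def2-SVP in the gas phase. Next comes a 55.4 kcal/mol reaction energy in electronic energy between the minima at the two ends of the path at M06-2X/def2-TZVP//B3LYP-D3(BJ)/def2-SVP in the gas phase. The fourth value is a 56.1 kcal/mol reaction energy in electronic energy between the minima at the two ends of the path at ωB97M-V/def2-TZVP//B3LYP-D3(BJ)/def2-SVP in the gas phase.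

What remains are the shifts of the barrier against the geometry's own level, taken in the same order. As for the first single point, going from B3LYP-D3(BJ)/def2-SVP to B3LYP/def2-SVP//B3LYP-D3(BJ)/def2-SVP, in electronic energy in the gas phase, moves the barrier, counted from the minimum at the reactant end of the path, by 0.6 kcal/mol, which counts as about the same. Going from B3LYP-D3(BJ)/def2-SVP to M06-2X/def2-TZVP//B3LYP-D3(BJ)/def2-SVP, in electronic energy in the gas phase, raises the barrier, counted from the minimum at the reactant end of the path, by 12.2 kcal/mol. Going from B3LYP-D3(BJ)/def2-SVP to ωB97M-V/def2-TZVP//B3LYP-D3(BJ)/def2-SVP, in electronic energy in the gas phase, raises the barrier, counted from the minimum at the reactant end of the path, by 11.7 kcal/mol.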